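`C=C[C:5]#[N+:1][O-:2].FC(F)(F)/[N:3]=[CH:8]/c1ccccc1>>C=C[C:5]1=[N:1][O:2][C@H:8](c2ccccc2)[N:3]1C(F)(F)F`

`Br[C:5]#[N+:1][O-:2].FC(F)(F)/[N:3]=[CH:8]/c1ccccc1>>FC(F)(F)[N:3]1[C:5](Br)=[N:1][O:2][C@H:8]1c1ccccc1`

One class holds both reactions shown: taken from left to right as drawn, either one is a 1,3-dipolar cycloaddition of a nitrile oxide to an imine.

The imine is the same on the left-hand side of both reactions: `FC(F)(F)/[N:3]=[CH:8]/c1ccccc1`, with N3 double-bonded to C8, a trifluoromethyl group on N3, and a phenyl ring and one hydrogen on C8. Its partner is a nitrile oxide, a chain of C5, N1 and O2 with a triple bond between C5 and N1, a formal plus charge on N1 and a formal minus charge on O2. In the vinyl member that partner is `C=C[C:5]#[N+:1][O-:2]`, and in the bromo member it is `Br[C:5]#[N+:1][O-:2]`. The right-hand side of each reaction is one molecule, `C=C[C:5]1=[N:1][O:2][C@H:8](c2ccccc2)[N:3]1C(F)(F)F` for the vinyl member and `FC(F)(F)[N:3]1[C:5](Br)=[N:1][O:2][C@H:8]1c1ccccc1` for the bromo member. Each is a five-membered ring running C5, N1, O2, C8, N3 and back to C5, with no formal charges. Two bonds stand on the right-hand side that the left-hand side does not have: C5-N3 and O2-C8. No pair of atoms bonded on the left-hand side is unbonded on the right. N3-C8 drops to a single bond. C5-N1 is triple on the left and double on the right. One group is changed from one member to the other: a vinyl group in the vinyl member, a bromine atom in the bromo member. On both sides it sits directly on C5, an atom whose bonds change. On the left C5 is the end of the chain, and on the right it is the ring carbon between N1 and N3.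

The four reaction energies are electronic energies, computed for the gas phase; for both members the reaction energy is taken between the separate, relaxed molecules of the two sides, right-hand side less left-hand side; lower means further towards the negative; at 1.0 kcal/mol or less apart, two reaction energies are too close to call; reactants and products keep the structures optimised at B3LYP-D3(BJ)/def2-SVP, at whichever level their energy is computed.

The vinyl member has a reaction energy of -31.5 kcal/mol at B3LYP-D3(BJ)/def2-SVP, the bromo member one of -35.9 kcal/mol: a difference of 4.4 kcal/mol, and the bromo member lies lower.

The reaction energies at ωB97M-V/def2-TZVP are -38.0 kcal/mol (the vinyl member) and -42.7 kcal/mol (the bromo member): the bromo member is lower in reaction energy by 4.7 kcal/mol.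

Run the bromo member's reaction forwards and the vinyl member's backwards, on paper: the energy of that exchange is the bromo member's reaction energy less the vinyl member's.

The step from B3LYP-D3(BJ)/def2-SVP to ωB97M-V/def2-TZVP changes the reaction energy of the vinyl member by -6.5 kcal/mol and that of the bromo member by -6.8 kcal/mol; the difference was -4.4 kcal/mol and becomes -4.7 kcal/mol: a change of 0.3 kcal/mol.

From 67 reactions of this class 81 pairs were formed and counted: one reaction energy shifts by 4.7 kcal/mol and a pair's difference by 0.7 kcal/mol (median sizes); in eight pairs out of ten the difference changes by 1.3 kcal/mol at most; a lower member can be named at B3LYP-D3(BJ)/def2-SVP in 67 pairs: at ωB97M-V/def2-TZVP the same member is lower in 59, the other in none, and the call is too close in 8; the pairs counted for the class include this pair.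

In the case of one more pair from this class, carry the difference at B3LYP-D3(BJ)/def2-SVP over unchanged; eight times out of ten the difference at ωB97M-V/def2-TZVP lies within 1.3 kcal/mol of that; the ranking is kept in 59 of 67 ranked pairs; for a single reaction energy the median shift is 4.7 kcal/mol: at least twice a difference's 0.7 kcal/mol; whether either level is right in itself, these counts do not say.

This pair: a change of 0.3 kcal/mol in the difference, within the 1.3 kcal/mol that covers eight pairs in ten; the ranking is the same both times: the bromo member lies lower at B3LYP-D3(BJ)/def2-SVP and at ωB97M-V/def2-TZVP.

How often such an estimate holds was counted on some computed cases of the class; for further cases it may hold less often.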